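Which bonds have to be made and broken in `CCC(=O)[C@H:1]([CH:2]=[CH2:4])[N+:5](C)(C)[O-:9]>>CCC(=O)/[CH:1]=[CH:2]\[CH2:4][O:9][N:5](C)C`, and what stands on each side of the arrow?

As drawn, from left to right, this step is a [2,3]-Meisenheimer rearrangement of an allylic amine oxide.

Let us take it slowly, beginning with the labels. The bond to make is C4-O9, and the bond to break is C1-N5. On the left stands one neutral molecule that holds two formal charges: N5 carries the positive charge and O9, bound to it, carries the negative charge. Two methyl groups sit on N5 as well. C1 is a stereocentre as drawn, and it bears the carbonyl carbon of a ketone whose other side is an ethyl group. C2 and C4 form a vinyl group on C1, with C4 as its methylene end. On the right stands one neutral molecule with no formal charges, a hydroxylamine ether in which O9 links N5 to C4. C4-C2 drops to a single bond, and C2-C1 rises to a double bond. The ketone carbonyl stands directly on that new double bond, and the product is an enone. The drawing puts the carbonyl carbon on C1 and C4 on C2 cis to each other. C1 carries one hydrogen on the right and is a stereocentre no longer.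

For both reaction energies the reactant side's energy is taken off the product side's: a difference between the reactant and the product, each at its lowest located minimum; throughout this class one molecule becomes another; the level is B3LYP-D3(BJ)/def2-SVP in the gas phase, for geometries and harmonic frequencies too.

The correction of this step is -0.5 kcal/mol: its reaction energy is -17.3 kcal/mol in electronic energy and -17.8 kcal/mol with zero-point energy.

The correction is a change in zero-point energy, the energy that every vibration keeps even at absolute zero: as many molecules leave as entered, and what changes is how stiff the vibrations are.

For the 17,607 computed steps of whatever class in which one molecule becomes another, the largest with 26 non-hydrogen atoms, 0.0 kcal/mol is the median correction, and from -0.9 kcal/mol to +1.9 kcal/mol lie four in five; a step of an unknown class can go by the rule by the count of molecules: its electronic reaction energy alone, with a margin of 1.9 kcal/mol.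

Among 91 counted steps of this class the median correction is -0.6 kcal/mol; -1.0 kcal/mol to -0.1 kcal/mol holds four in five; this step's own correction lies inside that range.

With the class known, take 0.6 kcal/mol off a further step's electronic reaction energy to get the one with zero-point energy, with a margin of 0.5 kcal/mol (how far that range reaches from its median: at least four in five of the counted steps stay within that margin); what the margin covers is the correction's spread, not the error of a reaction energy; this class's margin exceeds half of its median correction (0.5 kcal/mol against 0.6 kcal/mol): four in five counted steps are corrected the same way, by anything from -1.0 kcal/mol to -0.1 kcal/mol, so the class's rule gives the sign rather than the amount.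

Here the rule by the count of molecules leaves -17.3 kcal/mol as it stands, and the calculation gives -17.8 kcal/mol: a gap of 0.5 kcal/mol, inside that rule's margin of 1.9 kcal/mol.

The class's rule on this step: -17.3 kcal/mol less 0.6 kcal/mol gives -17.9 kcal/mol, which lies 0.1 kcal/mol from the computed -17.8 kcal/mol, inside the class's margin of 0.5 kcal/mol; of the two the class's rule lands nearer.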